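`COC(=O)N[C:3](COC/[CH:8]=[CH:9]/[CH:1]=[CH2:2])=[CH2:6]`

What can be read off the drawing with certainty? C3 carries a nitrogen bearing a methoxycarbonyl group, and its double bond ends in the methylene C6. A methylene, an ether oxygen and a second methylene link C3 to C8. C8 opens a conjugated chain of two double bonds, C8-C9 and C1-C2, and that chain ends in the methylene C2. The step as drawn is `COC(=O)N[C:3](COC/[CH:8]=[CH:9]/[CH:1]=[CH2:2])=[CH2:6]>>COC(=O)N[C@:3]12COC[C@@H:8]1[CH:9]=[CH:1][CH2:2][CH2:6]2`. The step drawn here, read from left to right, is an intramolecular Diels-Alder reaction.

What has to change? C2-C6 forms and C8-C3 forms. C1-C9 rises to a double bond, while C2-C1, C9-C8 and C6-C3 each drop to a single bond. The product as drawn holds a six-membered carbocycle fused to a five-membered ring containing the oxygen. The path in question runs through the trans transition state.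

The forecaster reasoned that the diene was unactivated and that the nitrogen lone pair made the alkene electron-rich, so the pairing would be mismatched. The forecaster expected the tether to help only in part. It reasoned that a trans ring fusion would cost further energy. The forecaster concluded that these costs would push the barrier up. It reasoned that trading two pi bonds for two sigma bonds would release much energy. It expected the lost nitrogen conjugation and the trans fusion to trim that release.

How high is the saddle point? The count needs a convention. Barriers are counted from the reactant at its lowest located minimum; unless something else is named they are given in electronic energy, in the gas phase, at ωB97M-V/def2-TZVP//B3LYP-D3(BJ)/def2-SVP. The calculation finds a 26.6 kcal/mol barrier in electronic energy above the reactant at its lowest located minimum at ωB97M-V/def2-TZVP//B3LYP-D3(BJ)/def2-SVP in the gas phase. The blind forecast of 29.0 kcal/mol for the barrier in electronic energy above the reactant at its lowest located minimum at ωB97M-V/def2-TZVP//B3LYP-D3(BJ)/def2-SVP in the gas phase was 2.4 kcal/mol too high.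

Is a bare electronic energy enough to go on? Zero-point energy brings a 27.5 kcal/mol barrier in electronic energy with zero-point energy above the reactant at its lowest located minimum at ωB97M-V/def2-TZVP//B3LYP-D3(BJ)/def2-SVP in the gas phase. The enthalpy of activation is the heat content of the saddle point minus that of the reactant, with zero-point and thermal energy included in both. Here it appears as a 26.1 kcal/mol barrier in enthalpy above the reactant at its lowest located minimum at ωB97M-V/def2-TZVP//B3LYP-D3(BJ)/def2-SVP in the gas phase. With free energy the answer is a 30.8 kcal/mol barrier in free energy (harmonic, 1 atm) above the reactant at its lowest located minimum at ωB97M-V/def2-TZVP//B3LYP-D3(BJ)/def2-SVP in the gas phase. Going from electronic energy to free energy (harmonic, 1 atm) at B3LYP-D3(BJ)/def2-SVP in the gas phase raises the barrier, counted from the reactant at its lowest located minimum, by 4.2 kcal/mol. How much hangs on the low modes? Their treatment brings a 29.7 kcal/mol barrier in free energy (low modes after Grimme, 1 atm) above the reactant at its lowest located minimum at ωB97M-V/def2-TZVP//B3LYP-D3(BJ)/def2-SVP in the gas phase. And the standard state? The other choice brings a 30.8 kcal/mol barrier in free energy (harmonic, 1 M) above the reactant at its lowest located minimum at ωB97M-V/def2-TZVP//B3LYP-D3(BJ)/def2-SVP in the gas phase and a 29.7 kcal/mol barrier in free energy (low modes after Grimme, 1 M) above the reactant at its lowest located minimum at ωB97M-V/def2-TZVP//B3LYP-D3(BJ)/def2-SVP in the gas phase.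

Does the count depend on its starting point? The path itself begins at a minimum of its own. From there the calculation gives a 24.8 kcal/mol barrier in electronic energy above the minimum at the reactant end of the path at ωB97M-V/def2-TZVP//B3LYP-D3(BJ)/def2-SVP in the gas phase.

Where does the step lead? The path closes with a reaction energy in electronic energy between the minima at the two ends of the path at ωB97M-V/def2-TZVP//B3LYP-D3(BJ)/def2-SVP in the gas phase that comes to -34.5 kcal/mol. The same two minima show a reaction energy in electronic energy between the minima at the two ends of the path at B3LYP-D3(BJ)/def2-SVP in the gas phase that comes to -28.6 kcal/mol. A further count yields a reaction energy in electronic energy between the separate, relaxed molecules of the two sides at ωB97M-V/def2-TZVP//B3LYP-D3(BJ)/def2-SVP in the gas phase that comes to -32.6 kcal/mol. The blind forecast of -31.0 kcal/mol for the reaction energy in electronic energy between the separate, relaxed molecules of the two sides at ωB97M-V/def2-TZVP//B3LYP-D3(BJ)/def2-SVP in the gas phase was 1.6 kcal/mol too high, which counts as a hit.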